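The bonds to make and break are read from this drawing: `C1C[C:8](=[O+:5][O-:6])C1.CCCC[OH:9]>>CCCC[O:9][C:8]1([O:5][OH:6])CCC1`. The step drawn here, read from left to right, is an addition of the O-H bond of a single water or alcohol molecule across a carbonyl oxide, computed in the gas phase. C8-O9 and O6-H9 are the two bonds to make, and O9-H9 is the one to break. On the left stand two molecules. The carbonyl oxide is built on a four-membered carbon ring. One ring carbon, C8, carries a double bond to O5, and O5 is bonded on to O6. As drawn, O5 has a formal plus charge and O6 a formal minus charge. C8 bears no hydrogen; its other two bonds go to methylene carbons. The alcohol is butanol, a straight chain of four carbons ending in O9, with H9 on that oxygen. On the right stands one molecule with no formal charges, a butoxy hydroperoxide. H9 passes from O9 to O6, and O6 becomes the hydroxyl end of the hydroperoxide group. O9 links the butyl chain to C8. C8-O5 drops to a single bond. C8 now has four single bonds, two of them to oxygen, O5 and O9. All energies are electronic energies in the gas phase; both levels are run on one set of geometries, from B3LYP-D3(BJ)/def2-SVP; by reaction energy is meant the difference between the separate, relaxed molecules of the two sides. At M06-2X/def2-TZVP this step's reaction energy is -50.9 kcal/mol; at ωB97M-V/def2-TZVP it is -49.9 kcal/mol; that is a shift of +1.0 kcal/mol. Over 124 counted steps of this class, shifts run from +0.6 kcal/mol to +2.2 kcal/mol in eight cases of ten, with a median of +1.6 kcal/mol; this step, one of those counted, lies inside that span. Given a further step of the class, add 1.6 kcal/mol to the value at M06-2X/def2-TZVP, and the result estimates that step's reaction energy at ωB97M-V/def2-TZVP, usually to within 1.0 kcal/mol, that span's farthest reach from its median; such a margin covers the move from one level to the other and says nothing of the error left at the second; the margin, 1.0 kcal/mol, is more than half of the median's 1.6 kcal/mol: the rule tells which way the reaction energy shifts rather than by how much. For this step the rule yields -50.9 kcal/mol plus 1.6 kcal/mol, that is -49.3 kcal/mol; at ωB97M-V/def2-TZVP the calculation gives -49.9 kcal/mol, a gap of 0.6 kcal/mol, inside the margin; taken over unchanged, the value at M06-2X/def2-TZVP would lie 1.0 kcal/mol from the one at ωB97M-V/def2-TZVP.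

How often such an estimate holds was counted on some computed cases of the class; for further cases it may hold less often.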